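`[BH3-:1][NH3+:6].COC(=O)CC[C:4](C)=[O:5]>>[BH2:1][NH2:6].COC(=O)CC[C@H:4](C)[OH:5]`

`[BH3-:1][NH3+:6].C[C:4](CC1OCCO1)=[O:5]>>[BH2:1][NH2:6].C[C@@H:4](CC1OCCO1)[OH:5]`

The pair shown is made of two reactions of a single class: from left to right as drawn, a transfer of two hydrogens from an amine borane to a carbonyl group each time.

The single change between the two structures lies in one group: the (methoxycarbonyl)methyl member carries a (methoxycarbonyl)methyl group at the position where the 1,3-dioxolan-2-yl member carries a 1,3-dioxolan-2-yl group. The first of these is a methylene carbon joined to an ester group. The second is a five-membered ring with two oxygens, attached through the carbon between them. On the left-hand side of each reaction stand two molecules: ammonia borane, with H1 on B1 and H6 on N6, and a ketone, with O5 double-bonded to the carbonyl carbon C4. On the right-hand side stand aminoborane, in which B1 is joined to N6, and a secondary alcohol. The right-hand side has two bonds that the left-hand side lacks, H1-C4 and H6-O5, and two bonds are gone, B1-H1 and H6-N6. C4-O5 drops to a single bond. The changed group stands on neither of the atoms C4 and O5, and it is attached next to neither of them by a direct bond to C4: one methylene carbon lies between the group and C4, on each side of both reactions.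

Two reaction energies within 1.0 kcal/mol of each other are too close to call; otherwise the more negative one is named as the lower; what is compared throughout is the electronic reaction energy in the gas phase; for both members the reaction energy is taken between the separate, relaxed molecules of the two sides, right-hand side less left-hand side; at neither level is a structure relaxed again: reactants and products stand as optimised at B3LYP-D3(BJ)/def2-SVP.

The reaction energies at B3LYP-D3(BJ)/def2-SVP are -19.2 kcal/mol (the (methoxycarbonyl)methyl member) and -21.0 kcal/mol (the 1,3-dioxolan-2-yl member); the difference comes to 1.8 kcal/mol, and the lower value belongs to the 1,3-dioxolan-2-yl member.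

Taken at B3LYP-D3(BJ)/def2-TZVP, the reaction energy is -18.7 kcal/mol in the (methoxycarbonyl)methyl member's case and -20.5 kcal/mol in the 1,3-dioxolan-2-yl member's; the difference comes to 1.8 kcal/mol, and the lower value belongs to the 1,3-dioxolan-2-yl member.

The difference, the 1,3-dioxolan-2-yl member's reaction energy less the (methoxycarbonyl)methyl member's, is itself a reaction energy: that of a formal exchange, the 1,3-dioxolan-2-yl member's reaction run forwards and the (methoxycarbonyl)methyl member's run backwards.

The step from B3LYP-D3(BJ)/def2-SVP to B3LYP-D3(BJ)/def2-TZVP changes the reaction energy of the (methoxycarbonyl)methyl member by +0.5 kcal/mol and that of the 1,3-dioxolan-2-yl member by +0.5 kcal/mol; the difference is -1.8 kcal/mol both times: unchanged to the tenth.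

For 271 pairs from 249 reactions of the class, the median shift of a reaction energy is 0.5 kcal/mol in size, the median change of a difference 0.4 kcal/mol; eight in ten differences change by 1.0 kcal/mol or less; a lower member can be named at B3LYP-D3(BJ)/def2-SVP in 198 pairs: at B3LYP-D3(BJ)/def2-TZVP the same member is lower in 187, the other in none, and the call is too close in 11; that count includes this pair.

If a further pair from the class is to be judged, take the difference as it stands at B3LYP-D3(BJ)/def2-SVP and use that value at B3LYP-D3(BJ)/def2-TZVP: eight pairs out of ten stay within 1.0 kcal/mol; of the 198 ranked pairs the ranking survives in 187; the 0.4 kcal/mol of a difference compares with 0.5 kcal/mol for a reaction energy on its own: larger, though not double; the 1.0 kcal/mol reflects how the differences scatter, not how accurate either level is.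

The rule holds exactly here: the difference is the same to the tenth at both settings; and the 1,3-dioxolan-2-yl member keeps the lower reaction energy from B3LYP-D3(BJ)/def2-SVP to B3LYP-D3(BJ)/def2-TZVP.

How often such an estimate holds was counted on some computed cases of the class; for further cases it may hold less often.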